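`FC(F)(F)[C:3]1=[C:8](C(F)(F)F)[C@:7]2(c3ccccc3Cl)O[C@H:9]1[CH:6]=[CH:2]2`

Notes on this one, starting from the atoms. C7 carries the ortho-chlorophenyl group, and its neighbour C8 carries a trifluoromethyl group. C9 carries one hydrogen, and its neighbour C3 carries the second trifluoromethyl group. C6 and C2 each carry one hydrogen and share a double bond; C6 is joined to C9, and C2 is joined to C7. One oxygen bridges C7 and C9, so both are bridgeheads.

The step as drawn: `FC(F)(F)[C:3]1=[C:8](C(F)(F)F)[C@:7]2(c3ccccc3Cl)O[C@H:9]1[CH:6]=[CH:2]2>>FC(F)(F)[c:3]1[c:8](C(F)(F)F)[c:7](-c2ccccc2Cl)o[cH:9]1.[CH:2]#[CH:6]`

The step drawn here, read from left to right, is a retro-Diels-Alder loss of an alkyne from a 7-oxanorbornadiene to a furan.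

Two bonds break, C7-C2 and C9-C6, and no bond forms as drawn. C6-C2 rises to a triple bond. In the drawn furan, C8-C3 drops to a single bond, C7-C8 rises to a double bond, and C3-C9 rises to a double bond. The oxygen, C7, C8, C3 and C9 stay in one ring, and that ring is the furan. The remaining two carbons leave as the alkyne.

Two things are open. How high is the saddle point of this step? And how far does that number differ from level to level?

The saddle point and the minima on both sides were optimised at B3LYP-D3(BJ)/def2-SVP. Every other level here is a single point on those geometries. The level is B3LYP-D3(BJ)/def2-SVP in the gas phase and the energies are given in electronic energy, unless something else is named; a barrier is counted from the reactant at its lowest located minimum.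

Shifts come first, starting with the single point that changes the basis set. In electronic energy in the gas phase, the change from B3LYP-D3(BJ)/def2-SVP to B3LYP/6-31G(d)//B3LYP-D3(BJ)/def2-SVP moves the barrier, counted from the reactant at its lowest located minimum, by 1.0 kcal/mol, which counts as about the same (this shift includes the effect of dropping the dispersion correction). The other single point has a different functional on the same basis set. In electronic energy in the gas phase, the change from B3LYP-D3(BJ)/def2-SVP to PBE0-D3(BJ)/def2-SVP//B3LYP-D3(BJ)/def2-SVP raises the barrier, counted from the reactant at its lowest located minimum, by 5.1 kcal/mol.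

Now the barriers themselves, in the same order of levels, with the geometry's own level at the head. In the calculation, with the saddle point and the minima on both sides kept as optimised at B3LYP-D3(BJ)/def2-SVP, the barrier in electronic energy above the reactant at its lowest located minimum in the gas phase comes to 36.3 kcal/mol at B3LYP-D3(BJ)/def2-SVP, 37.3 kcal/mol at B3LYP/6-31G(d) and 41.4 kcal/mol at PBE0-D3(BJ)/def2-SVP.

One question remains: how far apart do the two sides lie once the furan and the alkyne are separate molecules?

The calculation gives the step a 13.3 kcal/mol reaction energy in electronic energy between the separate, relaxed molecules of the two sides at B3LYP-D3(BJ)/def2-SVP in the gas phase. The first single point gives a 6.8 kcal/mol reaction energy in electronic energy between the separate, relaxed molecules of the two sides at B3LYP/6-31G(d)//B3LYP-D3(BJ)/def2-SVP in the gas phase. The other one gives a 22.1 kcal/mol reaction energy in electronic energy between the separate, relaxed molecules of the two sides at PBE0-D3(BJ)/def2-SVP//B3LYP-D3(BJ)/def2-SVP in the gas phase.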